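I start with the drawing: `CC(C)(C)[CH:9]=[N+:5]=[N-:7].C[C:8]#[C:1]c1ncco1>>CC(C)(C)[C@@H:9]1[N:5]=[N:7][C:1](c2ncco2)=[C:8]1C`. On the left, C9 carries a tert-butyl group and one hydrogen. C9 is joined to N5, and N5 is joined to the terminal N7. On the alkyne, C8 carries a methyl group and C1 carries an oxazolyl ring. I fix the names now. Partner A is `CC(C)(C)[CH:9]=[N+:5]=[N-:7]`, which bears N5, N7 and C9, and partner B is `C[C:8]#[C:1]c1ncco1`, which bears C1 and C8.

The step drawn here, read from left to right, is a 1,3-dipolar cycloaddition of a diazo compound to an alkyne.

What has to change? Two bonds form, C9-C8 and N7-C1. They close a ring of five atoms: C9, N5, N7, C1 and C8. C8-C1 drops to a double bond. C9-N5 drops to a single bond. The tert-butyl group and the methyl group end up on neighbouring ring atoms. The oxazolyl ring ends up on the ring atom bonded to N7.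

What should these groups do? A blind forecast gives me a line to test. The forecaster reasoned that the tert-butyl group would make C9 more nucleophilic. It reasoned that the oxazolyl ring would be a weak acceptor at C1, and that C8 would be the more electrophilic alkyne carbon. The nitrogen end was thought to be the poorer nucleophile. C9-C8 should therefore be the further developed bond at the transition state, with N7-C1 trailing. The forecaster expected the shorter distance in C9-C8 and the longer one in N7-C1. For the climb, the forecaster judged the alkyne to be only weakly activated. It thought the methyl group on C8 would deactivate the alkyne slightly. It assumed the tert-butyl group beside that methyl group would add to the cost. The forecaster concluded with a figure for the barrier above the complex.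

Now I go to the saddle point and settle the terms. By bond order is meant the Wiberg bond order in the IAO basis, by charge the IAO charge, at B3LYP-D3(BJ)/def2-SVP.

The optimised structure has 2.25 Å for C9-C8 and 2.37 Å for N7-C1 at the transition state. The forecast of 2.20 Å for C9-C8 was 0.05 Å too short, which counts as a hit. The forecast of 2.42 Å for N7-C1 was 0.05 Å too long, which counts as a hit.

How far has each new bond come? C9-C8 stands at 32% of its change in bond order, and N7-C1 stands at 20% of its change in bond order. Along the way, along the path C9-C8 changes before N7-C1. The blind forecast that C9-C8 would be further along than N7-C1 at the transition state has the numbers leaning in its favour: they put C9-C8 ahead, though not by enough on every measure for a firm call.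

I check the old bonds at the same point. I find a bond order of 1.29 for C9-N5 at the transition state and a bond order of 2.42 for C8-C1.

Where does this point lie on the path? The transition state is early, and along the path the bonds change in one stage.

Which partner gives electrons? Partner A has given up 0.16 e of charge at the transition state, and partner B has taken up 0.16 e of charge at the transition state. The frontier orbitals come next. The gap from the HOMO of partner B to the LUMO of partner A at B3LYP-D3(BJ)/def2-SVP, 5.2 eV, is larger than the gap from the HOMO of partner A to the LUMO of partner B at B3LYP-D3(BJ)/def2-SVP, 4.7 eV.

How high is the climb? Energies are given in electronic energy at ωB97M-V/def2-TZVP//B3LYP-D3(BJ)/def2-SVP in the gas phase and a barrier is counted from the complex of the two partners, unless something else is named. The calculation arrives at a barrier that comes to 21.2 kcal/mol in electronic energy above the complex of the two partners at ωB97M-V/def2-TZVP//B3LYP-D3(BJ)/def2-SVP in the gas phase. The blind forecast of 17.0 kcal/mol for the barrier in electronic energy above the complex of the two partners at ωB97M-V/def2-TZVP//B3LYP-D3(BJ)/def2-SVP in the gas phase was 4.2 kcal/mol too low.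

Where does the step end? The path closes with a reaction energy that comes to -54.2 kcal/mol in electronic energy between the minima at the two ends of the path at ωB97M-V/def2-TZVP//B3LYP-D3(BJ)/def2-SVP in the gas phase.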